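On both sides of the step the same skeleton remains: a pyridine ring fused to a second ring that holds an oxygen and an imine nitrogen, with a phenyl group on the imine carbon, an ethyl carbamate on the pyridine ring, and a bromoacetyl amide beside the ring nitrogen. The molecule is `c1(ccccc1)C1COc2cc(NC(OCC)=O)n[c:7]([c:2]2N=1)[NH:5][C:6]([CH2:3]Br)=[O:4]`. The moving part is C6-N5, which joins the carbonyl carbon to the nitrogen carrying H5 and C7. The motion is a rotation around the bond from carbon to nitrogen of an N-aryl amide. On this amide, C6 carries O4 and the bromomethyl group. C7 and H5 trade places: C7 is on the side of O4 before the turn, H5 after the turn. The neural network potential OrbMol v2 supplied the energies and geometries.

Given the drawing, the kind of step and a note on the starting form, and no number, the forecaster reasoned that turning C6-N5 would break the overlap between the nitrogen lone pair and the carbonyl, stretching the bond at the transition state. The start looked to the forecaster like the usual trans secondary amide, a form that normally wins as the ring can lie flat and conjugate with the nitrogen, and H5 seemed able to gain a weak contact with bromine or the imine nitrogen. The forecaster then noted that O4 had to face a nitrogen, either the ring nitrogen bonded to C7 or the imine nitrogen on C2, and judged that this repulsion weakened the usual advantage of the start. The end, in this reasoning, pushed the ring towards the bromomethyl group, forcing a twist that cost conjugation and added crowding, while it relieved the oxygen repulsion and perhaps allowed a weak contact between a methylene hydrogen and the ring nitrogen. The forecaster accordingly placed the end somewhat above the start. For the barrier, the forecaster reckoned that the aryl group and the electron-poor pyridine ring competed for the lone pair and brought the barrier below that of alkyl amides, that the electron-withdrawing bromine pushed slightly the other way, and that the gas phase gave the polar ground state no extra stabilisation.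

OrbMol v2 stands in for ωB97M-V/def2-TZVPD. The torsions about the axis trace the turn. Before the turn the torsion angle O4-C6-N5-H5 is about 160°, at the transition state 65°, after the turn about 20°. The torsion O4-C6-N5-C7 is about 0° before the turn, -70° at the saddle point and about 175° after the turn. At the transition state both groups on N5 lean toward O4, one on each face of the carbonyl plane. At the saddle point C6-N5 is 1.44 Å; it is 1.36 Å before the turn and 1.37 Å after the turn. The guess of 1.44 Å for the axis at the transition state met the computed value. The angle sum at N5 reads about 345° at the saddle, against 357° before the turn and 357° after the turn. The axis has a neighbouring bond at each end: C7-N5 links it to the pyridine ring, and C6-C3 links it to the bromomethyl group. C7-N5 turns as well on the way. The departure from flat about C7-N5 is about 50° before the turn, about 30° in the transition structure and about 60° after the turn. A turn about C6-C3 comes with the motion. Before the turn C6-C3 is 1.52 Å, at the transition state 1.51 Å, after the turn 1.51 Å.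

The energies complete the account. Barriers count from the starting form, in gas-phase electronic energy, where nothing else is named. The step crosses an 11.1 kcal/mol barrier in electronic energy, and the end form faces a barrier of 9.3 kcal/mol in electronic energy for the way back. The path was traced from a single initial conformer. The same saddle point carries a barrier of 11.4 kcal/mol in free energy (298 K, one atmosphere, Grimme's treatment of low modes). The step ends 1.8 kcal/mol above its start in electronic energy. The free energy of the step at 298 K comes to 2.1 kcal/mol. The guess for the barrier in electronic energy, 15.0 kcal/mol, turned out 3.9 kcal/mol too high. For the end minus the start in electronic energy the guess was 3.0 kcal/mol, 1.2 kcal/mol too high. Only one of the two paths over the top was computed.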